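For this step the bonds to make and to break carry their atom labels in the drawing: `C[C:2](C[NH:4][C:7]#N)=[O:5]>>C[C:2]1([O:5][C:7]#N)C[NH:4]1`. What is called its class here: steps of two public data sets, computed anew, whose bonds form, break and change in order between the same elements and in the same pattern as this one's. N4-C2 and C7-O5 are the bonds to make, N4-C7 is the bond to break, and C2-O5 drops to a single bond. The starting molecule is one open chain with no partner: a ketone joined through a methylene group to the nitrogen of a cyanamide. C2 is the carbonyl carbon and O5 its oxygen. C2 bears a methyl group and the methylene group. That methylene group links C2 to N4. N4 bears one hydrogen and the cyano group, whose carbon is C7, and C7 is triple-bonded to the terminal nitrogen. Neither side of the drawing carries a formal charge. Both sides hold the same atoms, and the step is an isomerisation. The reacting atoms are N4, C2, O5 and C7; the methyl group, the methylene group, the hydrogen on N4 and the triple bond stand outside the list of bonds that change. At the saddle point the reacting atoms form a ring of four atoms. The product is an aziridine: the new ring of three atoms holds C2, the methylene carbon and N4. N4 still bears its hydrogen, and C2 now bears the methyl group and a cyanate group attached through O5, with C7 joined to O5 and still triple-bonded to the terminal nitrogen. On geometries from B3LYP-D3(BJ)/def2-SVP throughout: electronic energies in the gas phase, with barriers from the minimum at the reactant end of the path. +0.2 kcal/mol: by so much this step's barrier moves from B3LYP/def2-SVP, 78.0 kcal/mol, to B3LYP-D3(BJ)/def2-SVP, 78.2 kcal/mol. In its class, 96 steps computed alike, the same change comes to -0.3 kcal/mol in the median and to between -1.0 kcal/mol and +0.2 kcal/mol in eight of ten: this step lies at the upper edge of that span. Between B3LYP/def2-SVP and B3LYP-D3(BJ)/def2-SVP the class's median move is small, -0.3 kcal/mol: on a next step of this class computed alike it is the allowance that counts: 0.7 kcal/mol around the barrier at B3LYP/def2-SVP with the median added, as in eight of ten or more of these steps. This step's own sum, 77.7 kcal/mol, misses its barrier at B3LYP-D3(BJ)/def2-SVP by 0.5 kcal/mol: within the allowance; with nothing added the two barriers lie 0.2 kcal/mol apart; this step is itself among the 96 steps counted.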